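Question: what barrier and what length of the forming bond belong to the step `c1nc(cn1-c1c(NC)ccc(c1)[N+](=O)[O-])-c1ccc(C(F)(F)F)[c:6]c1OC[CH:8]=[CH2:4]>>c1(cn(-c2c(ccc([N+]([O-])=O)c2)NC)cn1)-c1c2OC[C@@H:8]([c:6]2c(C(F)(F)F)cc1)[CH2:4]`?

C6 is a ring carbon with no hydrogen, and it sits between the ring carbon bearing the trifluoromethyl group and the ring carbon bearing the ether oxygen. That oxygen carries a methylene joined to C8, and C8 is double-bonded to the terminal carbon C4. The reactant has its radical centre at C6, the product at C4. The bond that forms is C8-C6, and C4-C8 becomes single.

What happens here is a closure of a five-membered ring by an aryl radical on an allyl group.

The forecaster reasoned that a strong carbon-carbon bond would replace the alkene pi bond and that a very reactive aryl radical would become a more stable alkyl radical. The forecaster concluded that the step should be strongly exothermic, with an early transition state. It reasoned that the forming C8-C6 bond should be long there. The forecaster argued that the short tether would force a poor approach angle and that this should keep the barrier from vanishing. The forecaster thought that the electrophilic help from the trifluoromethyl group and the cost of its size would roughly cancel.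

The reactant has C4-C8 measuring 1.32 Å at the path's reactant end. The computed saddle point shows C8-C6 of length 2.38 Å at the saddle point and C4-C8 measuring 1.34 Å at the transition state. The guess of 2.32 Å for C8-C6 proved 0.06 Å too short. The product has C8-C6 measuring 1.53 Å at the product end and C4-C8 measuring 1.48 Å at the path's end.

For the energies, the zero is the path's first minimum, in gas-phase electronic energy. Both energies and geometries were produced by OrbMol v2, a neural network potential.

How high is the climb? The calculation returns a 1.3 kcal/mol barrier. The blind guess of 5.0 kcal/mol for the barrier came out 3.7 kcal/mol too high. The energy balance of the ring closure is a reaction energy that comes to -35.1 kcal/mol between the two end minima. The path was traced from a single starting conformer. The potential stands in for ωB97M-V with def2-TZVPD.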